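I start with what the forecaster saw first: a cyano group that has to change carbons. The forecaster pictured a shift across four reacting atoms, and it reasoned that such an exchange of sigma bonds would be costly. Let me set the structures down before I go on.

The reactant is `C[C:6](C)([C:2]#N)[C:3](C)(C)[CH:8]=O`. C6 carries two methyl groups and the cyano carbon C2. C3 carries two methyl groups and the aldehyde carbon C8. C6 and C3 are joined to each other. The products are the alkene `C[C:6](C)=[C:3](C)C` and the small fragment `N#[C:2][CH:8]=O`. I read the changes off the drawing. C6-C2 breaks. C3-C8 breaks. C8-C2 forms. C3-C6 rises to a double bond. The reacting atoms are C2, C6, C3 and C8.

Back to the forecaster's reasoning on the barrier. The forecaster argued that a tetrasubstituted alkene as product should help the barrier. It reasoned that the cyano carbon could interact with both C6 and C8 through its pi system during the shift. It thought that the carbonyl oxygen would take up electron density as C2 approaches C8. Even so, the forecaster expected a barrier above those of ordinary pericyclic steps.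

Then the geometry. The forecaster pictured C2 roughly midway between its old and its new partner. It expected the breaking bond to C6 to be stretched, and it expected the forming bond to C8 to be somewhat the shorter of the two. It reasoned that bond making to the aldehyde carbon should run slightly in front. From this balance of partly made and partly broken bonds the forecaster concluded that the transition state would be central.

Now I go through the calculation, one item at a time. I begin with geometry. At the saddle point the reacting atoms form a ring of four atoms, and the vibrational analysis shows a single imaginary frequency of 628i cm-1. I take the forming bond. The optimised saddle point has C8-C2 measuring 1.79 Å at the transition state. On that distance, the forecast of 2.05 Å for C8-C2 came out 0.26 Å too long. For scale, the same bond ends as C8-C2 measuring 1.47 Å at the product end of the path.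

The breaking bond to the cyano carbon comes next. It starts as C6-C2 measuring 1.48 Å at the reactant end of the path. The saddle point shows C6-C2 measuring 2.20 Å at the transition state. The forecast of 2.15 Å for C6-C2 came out 0.05 Å too short, which counts as a hit.

One bond is left, the one to the aldehyde carbon. Here C6-C2 at the transition state, 2.20 Å, is longer than C3-C8, 1.65 Å.

How far has each bond come? A convention is needed for that: the charges are IAO charges and the bond orders are of Wiberg's kind, in the IAO basis, at B3LYP-D3(BJ)/def2-SVP. By that count, C6-C2 has covered 78% of the way to its product bond order at the transition state. Then C8-C2 has covered 59% of the way to its product bond order, and C3-C8 has covered 20% of the way to its product bond order. On this measure, the guess that bond making to the aldehyde carbon would run slightly in front does not hold: the breaking of C6-C2 is further along. The average is what I want for the place of the saddle point: on average the three forming and breaking bonds stand at 52% of their change in bond order. Where the saddle point lies: the blind forecast that the transition state would be central holds: the saddle point is central.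

The path itself is simple to describe: the path has a single stage.

Only the energies remain. The convention comes in front of them: what follows is electronic energy at ωB97M-V/def2-TZVP on geometries from B3LYP-D3(BJ)/def2-SVP in the gas phase wherever nothing else is named, with each barrier counted from the minimum at the reactant end of the path. I look at the reaction energy, and the computation yields a 29.4 kcal/mol reaction energy in electronic energy between the minima at the two ends of the path at ωB97M-V/def2-TZVP//B3LYP-D3(BJ)/def2-SVP in the gas phase. Then the climb. Two other functionals are at hand. One gives a barrier in electronic energy above the minimum at the reactant end of the path at B3LYP-D3(BJ)/def2-SVP in the gas phase that comes to 67.4 kcal/mol. Another gives a barrier in electronic energy above the minimum at the reactant end of the path at M06-2X/def2-TZVP//B3LYP-D3(BJ)/def2-SVP in the gas phase that comes to 72.6 kcal/mol. The value I settle on is a barrier in electronic energy above the minimum at the reactant end of the path at ωB97M-V/def2-TZVP//B3LYP-D3(BJ)/def2-SVP in the gas phase that comes to 71.7 kcal/mol. Against this number, the blind forecast of 52.0 kcal/mol for the barrier in electronic energy above the minimum at the reactant end of the path at ωB97M-V/def2-TZVP//B3LYP-D3(BJ)/def2-SVP in the gas phase came out 19.7 kcal/mol too low.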